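Here is the step as drawn: `C1C[N+:9]([O-:3])=[CH:5]C1.C/[N:8]=[CH:7]/CC(F)(F)F>>C[N:8]1[O:3][N:9]2CCC[C@@H:5]2[C@@H:7]1CC(F)(F)F`.

Two bonds have to form, C5-C7 and O3-N8. C5-N9 drops to a single bond. C7-N8 drops to a single bond. No atom leaves: everything in the two molecules ends up in the product.

Let me read the partners. The left molecule is a five-membered ring. N9 is a ring atom with a positive formal charge, and it carries O3 with a negative one. C5 is its double-bonded ring neighbour. In the right molecule, C7 is double-bonded to N8. N8 carries a methyl group, and C7 carries a methylene group that leads on to the trifluoromethyl group. So the reacting atoms run O3, N9, C5 on one side and N8, C7 on the other. C5 meets C7 and O3 meets N8. In the product, C5-N9 is shared by two rings, and O3 bridges N9 and N8.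

The step drawn here, read from left to right, is a 1,3-dipolar cycloaddition of a nitrone to an imine. This way round is one of two ways in which these two partners could add; calculation alone does not settle which way such partners take in an experiment.

The saddle point I am after is the exo one. How high does it stand? Which number do I call the barrier? What does that number become with another kind of energy? What does it become at another level?

I fix my convention before any number: unless something else is named, barriers are counted from the separated molecules and given in electronic energy, in the gas phase, at ωB97M-V/def2-TZVP//B3LYP-D3(BJ)/def2-SVP. On that footing the calculation finds a 24.1 kcal/mol barrier at ωB97M-V/def2-TZVP//B3LYP-D3(BJ)/def2-SVP in the gas phase, in electronic energy, above the separated molecules.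

I commit to that as my starting value and walk through the kinds of energy. Zero-point energy is the vibrational energy a molecule keeps even at its lowest vibrational level. With that term included, I write a 25.7 kcal/mol barrier at ωB97M-V/def2-TZVP//B3LYP-D3(BJ)/def2-SVP in the gas phase, in electronic energy with zero-point energy, above the separated molecules. Enthalpy comes next, and I note a 25.0 kcal/mol barrier at ωB97M-V/def2-TZVP//B3LYP-D3(BJ)/def2-SVP in the gas phase, in enthalpy, above the separated molecules.

Now free energy. The computed value is a 39.0 kcal/mol barrier at ωB97M-V/def2-TZVP//B3LYP-D3(BJ)/def2-SVP in the gas phase, in free energy (harmonic, 1 atm), above the separated molecules. Next I change the treatment of the low modes. That brings me to a 39.7 kcal/mol barrier at ωB97M-V/def2-TZVP//B3LYP-D3(BJ)/def2-SVP in the gas phase, in free energy (low modes after Grimme, 1 atm), above the separated molecules.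

One choice remains, the standard state. In the harmonic treatment I reach a 37.1 kcal/mol barrier at ωB97M-V/def2-TZVP//B3LYP-D3(BJ)/def2-SVP in the gas phase, in free energy (harmonic, 1 M), above the separated molecules. With the low modes after Grimme I reach a 37.8 kcal/mol barrier at ωB97M-V/def2-TZVP//B3LYP-D3(BJ)/def2-SVP in the gas phase, in free energy (low modes after Grimme, 1 M), above the separated molecules.

I am done with the kinds of energy. Now the level of theory. Keeping the structures of the saddle point and of the minima on both sides as B3LYP-D3(BJ)/def2-SVP gave them, the barrier in electronic energy above the separated molecules in the gas phase is 17.7 kcal/mol at B3LYP-D3(BJ)/def2-SVP, 23.5 kcal/mol at M06-2X/6-311+G(d,p), 25.0 kcal/mol at ωB97X-D/def2-TZVP and 24.1 kcal/mol at ωB97M-V/def2-TZVP.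

I take the shifts one at a time. Set against B3LYP-D3(BJ)/def2-SVP, M06-2X/6-311+G(d,p)//B3LYP-D3(BJ)/def2-SVP raises the barrier, counted from the separated molecules, by 5.8 kcal/mol; both barriers are in electronic energy in the gas phase. Next, set against B3LYP-D3(BJ)/def2-SVP, ωB97X-D/def2-TZVP//B3LYP-D3(BJ)/def2-SVP raises the barrier, counted from the separated molecules, by 7.3 kcal/mol; both barriers are in electronic energy in the gas phase.

Where does the step lead? The step has a 13.9 kcal/mol reaction energy at B3LYP-D3(BJ)/def2-SVP in the gas phase, in electronic energy, between the minima at the two ends of the path. It has an 8.1 kcal/mol reaction energy at ωB97M-V/def2-TZVP//B3LYP-D3(BJ)/def2-SVP in the gas phase, in electronic energy, between the minima at the two ends of the path.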